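Put yourself in the forecaster's seat. On seeing the two structures, the forecaster thought of a ring closure in which both ends of one molecule add across the double bond of the other. Before we follow that thought, let us fix the names. In what follows, partner A is `C=CC[N+:4](=[CH2:1])[O-:3]`, which bears C1, O3 and N4, and partner B is `[CH2:9]=[CH:8]C(F)(F)F`, which bears C8 and C9. Read the drawing with me: C1 is a methylene carbon joined to N4, N4 bears the allyl group and a formal positive charge, and O3 bears the formal negative charge. On the other molecule C8 bears the trifluoromethyl group and C9 is a methylene end. In the product, C1-C8 forms and O3-C9 forms, so a five-membered ring closes, as you can see in `C=CCN1C[C@H](C(F)(F)F)CO1`.

What did the forecaster make of this? The forecaster reasoned that the oxygen end would be the more nucleophilic end of its molecule. It reasoned that the trifluoromethyl group would make the methylene end of the alkene the more electrophilic carbon. The forecaster therefore expected the oxygen-carbon contact to be the shorter of the two at the saddle point, and it expected the carbon-carbon contact to stay longer. The carbon-carbon bond was expected to trail, since it has to be made at the substituted carbon.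

How high would the climb be? The forecaster thought that the trifluoromethyl group should make the alkene a decent partner for this addition. It also thought that joining the methylene carbon to the substituted alkene carbon would cost something. As for the look of the saddle point, the forecaster argued that two forming bonds still long and a ring only partly built should mean a central transition state.

Now you turn to the calculation, and you begin with geometry. The reacting atoms form a ring of five atoms at the saddle point, in the endo arrangement, and the vibration that carries the system over it shows a single imaginary frequency of 382i cm-1. Where does the carbon-carbon contact stand? The optimised structure has C1-C8 at 2.19 Å at the transition state. On that distance, the forecast of 2.28 Å for C1-C8 came out 0.09 Å too long, which counts as a hit. And the oxygen-carbon contact? Here the saddle point shows O3-C9 at 2.04 Å. The forecast of 2.05 Å for O3-C9 came out 0.01 Å too long, which counts as a hit.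

Lengths alone do not tell you how much bonding is there. For that you need a convention: by bond order is meant the Wiberg bond order in the IAO basis, by charge the IAO charge, at B3LYP-D3(BJ)/def2-SVP. With it you can read off that the bond order of C1-C8 at the transition state, 0.37, and that of O3-C9, 0.40, are about the same. Set against the product, C1-C8 has covered 38% of the way to its product bond order at the transition state, and O3-C9 has covered 39% of the way to its product bond order. As for the course of events, along the path the bonds change in one stage. What does this say about the place of the saddle point on the path? The blind forecast that the transition state would be central does not hold: the transition state is early.

That leaves the energies. A word on how they are counted: energies are given in enthalpy at ωB97M-V/def2-TZVP//B3LYP-D3(BJ)/def2-SVP in the gas phase, unless something else is named, and a barrier is counted from the complex of the two partners. At the far end of the path the ring closure comes with a -29.6 kcal/mol reaction energy in enthalpy between the minima at the two ends of the path at ωB97M-V/def2-TZVP//B3LYP-D3(BJ)/def2-SVP in the gas phase. How high is the climb, then? The calculation finds a 13.1 kcal/mol barrier in enthalpy above the complex of the two partners at ωB97M-V/def2-TZVP//B3LYP-D3(BJ)/def2-SVP in the gas phase. Set side by side, the blind forecast of 13.5 kcal/mol for the barrier in enthalpy above the complex of the two partners at ωB97M-V/def2-TZVP//B3LYP-D3(BJ)/def2-SVP in the gas phase came out 0.4 kcal/mol too high, which counts as a hit.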